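`CC(C)(C)[CH:5]=[N+:3]=[N-:7].c1coc([C:8]#[CH:9])n1`

A tert-butyl group and one hydrogen sit on C5, the carbon end of the diazo unit in `CC(C)(C)[CH:5]=[N+:3]=[N-:7]`. C5 is bonded to N3, which carries the formal positive charge, and N3 is bonded to the terminal N7, which carries the formal negative charge. In `c1coc([C:8]#[CH:9])n1` the triple bond runs between C8 and C9. C8 carries an oxazole ring, joined through the ring carbon that stands between its oxygen and its nitrogen, and C9 carries one hydrogen.

The step as drawn is `CC(C)(C)[CH:5]=[N+:3]=[N-:7].c1coc([C:8]#[CH:9])n1>>CC(C)(C)[C@H:5]1[N:3]=[N:7][CH:9]=[C:8]1c1ncco1`. As drawn, from left to right, this step is a 1,3-dipolar cycloaddition of a diazo compound to an alkyne.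

Two bonds form: C5-C8 and N7-C9. The ring that they close has five atoms, C5, N3, N7, C9 and C8, and `CC(C)(C)[C@H:5]1[N:3]=[N:7][CH:9]=[C:8]1c1ncco1` is drawn with no formal charges. In that drawing C5-N3 is a single bond, C8-C9 is a double bond, and C5 is a stereocentre holding the tert-butyl group, its hydrogen, N3 and C8. The oxazole ring stays on C8 and the hydrogen stays on C9. The tert-butyl group and the oxazole ring stand on neighbouring ring atoms, C5 and C8.

For the path from here on, the setting, unless another is named: electronic energy, B3LYP-D3(BJ)/def2-SVP, the gas phase, with a barrier measured from the complex of the two partners. Where bonds are weighed, the bond orders are of Wiberg's kind, in the IAO basis.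

Take the two pairs of atoms that the new bonds join, C5 with C8 and N7 with C9. 3% of the way along the stretch of the path in which the bonds change, the electronic energy at B3LYP-D3(BJ)/def2-SVP in the gas phase lies 8.0 kcal/mol above the complex of the two partners; C5-C8 measures 2.64 Å (bond order 0.07), N7-C9 measures 2.63 Å (0.07).

Where does the transition state lie? The transition state is reached at 34% of the stretch of the path in which the bonds change.

How high is the barrier? In the calculation the step has a barrier that comes to 14.1 kcal/mol in electronic energy above the complex of the two partners at B3LYP-D3(BJ)/def2-SVP in the gas phase. Beside it stands a barrier that comes to 15.5 kcal/mol in electronic energy above the complex of the two partners at ωB97M-V/def2-TZVP//B3LYP-D3(BJ)/def2-SVP in the gas phase.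

How far have the forming bonds come at the transition state? The two forming bonds have made 25% of their change in bond order at the transition state, on average: by that measure (under 40% early, over 60% late) it is early; where it lies on the way, in per cent of the stretch, is another measure. Along the path the bonds change in one stage.

The atoms to look at in the transition state are again C5 and C8, N7 and C9. 34% of the way along the stretch of the path in which the bonds change, the electronic energy at B3LYP-D3(BJ)/def2-SVP in the gas phase lies 14.1 kcal/mol above the complex of the two partners; C5-C8 measures 2.28 Å (bond order 0.28), N7-C9 measures 2.30 Å (0.27). At 34% of that stretch the path is not yet at its end: the energy there lies 67.6 kcal/mol above the minimum at the product end of the path. The calculation finds a -53.5 kcal/mol reaction energy in electronic energy between the minima at the two ends of the path at B3LYP-D3(BJ)/def2-SVP in the gas phase.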